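At the reactant end of the path, before any bond has started to change, the whole step can be read from its drawing: `C[C:8]#[N+:3][C-:7](Cl)[CH:6]=[CH2:1]>>C[C:8]1=[N:3][C:7](Cl)=[CH:6][CH2:1]1`.

The step drawn here, read from left to right, is a 1,5-electrocyclisation of a C-vinyl nitrile ylide.

What is the reactant? It is one open-chain molecule, and no second molecule takes part. Reading along the chain, C8 bears a methyl group and is drawn with a triple bond to N3. N3 carries a formal positive charge and is bonded on to C7. C7 carries a formal negative charge and a chlorine atom, and is bonded to C6. C6 bears one hydrogen and is drawn with a double bond to C1, the methylene end of the chain, which bears two hydrogens.

What is the product? It is a neutral molecule with a five-membered ring. Going round that ring, one meets C8, N3, C7, C6 and C1, and C1 is bonded back to C8. The product holds the same atoms as the reactant. The formal charges of the reactant are absent from its drawing.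

Which bond forms? There is one: C8-C1, between the methyl-bearing carbon and the methylene end. It closes the ring. No bond breaks in this step.

Which other bonds change as drawn? C8-N3 drops to a double bond, C7-C6 rises to a double bond, and C6-C1 drops to a single bond. The carbon-carbon double bond of the vinyl group thus stands one position along the chain in the product, now including the chlorine-bearing carbon.

What sits at the reacting atoms? On C8 there is the methyl group, and that group stays outside the ring in the product. C1 bears its two hydrogens and no other group, and it is the one ring atom of the product with two hydrogens. C7 keeps its chlorine atom, C6 keeps its one hydrogen, and N3 bears no group of its own, in the reactant and in the product alike.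

A bond's progress is the share made of its change in Wiberg bond order from end to end of the path; the energies, electronic, in the gas phase, at B3LYP-D3(BJ)/def2-SVP, count from the minimum at the reactant end of the path. This step's barrier is 11.9 kcal/mol and its reaction energy -43.5 kcal/mol. The saddle point in numbers: C8-C1 2.45 Å (bond order 0.32). There the forming bond has come 25% of its way; in its class, 66 steps computed alike, the median is 25% and eight of ten lie between 24% and 25%: this step lies at the upper edge of that span, within a point of its end. Cut in two at their median reaction energy, -42.9 kcal/mol, these steps stand so: the more downhill half has its saddle points at a median of 24%, the other half at 25%: within a point of each other: in this class the two halves do not part; this step is of the more downhill half. Three classes computed alike, in the order of their median reaction energies, each with that median and with the median of how far the bonds have come at its saddle points: this step's own class, 66 steps: -42.9 kcal/mol, 25%; 617 steps of the kind a hetero-Diels-Alder reaction of a diene with a heterodienophile: -15.4 kcal/mol, 43%; 344 steps of the kind a [1,7]-sigmatropic hydrogen shift: -0.8 kcal/mol, 50%. A next step of this step's class has one point to allow for around the class's median: eight of ten or more of its steps keep within that. On the same geometries the more reliable ωB97M-V/def2-TZVP gives this step a reaction energy of -53.0 kcal/mol. At ωB97M-V/def2-TZVP the median reaction energy for this step's class would be about -51 kcal/mol in place of -42.9 kcal/mol.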